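`CS(=O)(=O)Nc1cc(C(=O)Nc2ccc(Cl)cn2)c(N(C[CH:7]=[CH2:8])C(=O)c2ccc(-n3ccccc3=O)cc2)[c:9]c1`

What does it cost the aryl radical carbon C9 to reach the allyl group? The step as drawn: `CS(=O)(=O)Nc1cc(C(=O)Nc2ccc(Cl)cn2)c(N(C[CH:7]=[CH2:8])C(=O)c2ccc(-n3ccccc3=O)cc2)[c:9]c1>>CS(=O)(=O)Nc1cc(C(=O)Nc2ccc(Cl)cn2)c2[c:9](c1)[C@@H:7]([CH2:8])CN2C(=O)c1ccc(-n2ccccc2=O)cc1`

The change drawn is a closure of a five-membered ring by an aryl radical at an allyl group.

Read the reactant outward from C9. C9 is a benzene ring carbon with an open valence, and its neighbour in the ring bears the amide nitrogen. That nitrogen carries two groups besides the ring: the allyl group, attached through its methylene, and an aroyl group whose far ring bears a pyridone. C7 is the inner alkene carbon of the allyl group, and C8 is its terminal methylene. On the same benzene ring stand a second amide, leading to a chloropyridine, and a methanesulfonamide group. The drawn change is short: C7-C9 forms, and C8-C7 becomes single. In the product the open valence sits on C8, outside the new ring.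

How far apart are C7 and C9 at the saddle point, and how long is C8-C7 there? The computed structure shows C7-C9 of length 2.28 Å at the saddle point and C8-C7 measuring 1.35 Å at the saddle point. For C8-C7 the comparison is C8-C7 measuring 1.32 Å in the path's first minimum and C8-C7 measuring 1.48 Å in the path's last minimum. The new ring closes with C7-C9 measuring 1.52 Å at the end of the path.

Now the energy: how high is the barrier to this closure? For the energies, the measure is gas-phase electronic energy, from the starting minimum. Behind both energies and geometries stands a neural network potential, OrbMol v2. Closing the ring costs a barrier of 3.6 kcal/mol. And where does the step finish? The computation yields a reaction energy of -31.4 kcal/mol, from start to end of the path. The barrier rests on a single starting conformer. The potential aims to copy ωB97M-V in def2-TZVPD.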